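`CC(=O)c1ccc[c:5]([N:1]=[N+:9]=[N-:8])[n:4]1`

The reacting atoms of this molecule sit in a pyridine ring and on one of its carbons. The ring nitrogen N4 has two ring carbons as neighbours: C5, which bears the azide group, and the other ring carbon next to N4, which bears the acetyl group. The azide group is a chain of three nitrogen atoms. N1 is bonded to C5, the central N9 carries a formal positive charge, and the terminal N8 carries a formal negative charge. The step as drawn is `CC(=O)c1ccc[c:5]([N:1]=[N+:9]=[N-:8])[n:4]1>>CC(=O)c1ccc[c:5]2[n:1][n:9][n:8][n:4]12`. The step drawn here, read from left to right, is an azide-tetrazole ring closure.

The two sides hold the same atoms. Comparing them atom by atom gives the new connection. N4 has two ring neighbours on the left and three on the right, and N8 goes from one neighbour to two, N9 and N4. N4-N8 is therefore the new bond, and a ring closes through it. N9 has the same two neighbours, N1 and N8, on both sides. The product as drawn has a five-membered ring of four nitrogen atoms and one carbon atom, fused to the six-membered ring, and it carries no formal charges. The acetyl group is drawn unchanged on both sides of the arrow.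

For what comes next, by bond order is meant the Wiberg bond order in the IAO basis. The calculation also counts C5-N1 and N9-N8 among the bonds whose order changes. Three things are open. Where on the path does the transition state lie? How high is the barrier? In how many stages do the bonds change?

For the energies that now enter, the level is B3LYP-D3(BJ)/def2-SVP in the gas phase and the energies are given in electronic energy, unless something else is named; a barrier is counted from the minimum at the reactant end of the path. The atoms to watch along the path are N4 and N8, and the quantities to watch are the distance between them and the order of the bond that joins them. 1% into the stretch of the path in which the bonds change, the electronic energy at B3LYP-D3(BJ)/def2-SVP in the gas phase stands at 14.0 kcal/mol above the minimum at the reactant end of the path; N4-N8 is 2.45 Å long (bond order 0.09).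

The next place to look at is the transition state, with the same pair of atoms in view. The transition state lies at 51% of the stretch of the path in which the bonds change. 51% into the stretch of the path in which the bonds change, the electronic energy at B3LYP-D3(BJ)/def2-SVP in the gas phase stands at 21.3 kcal/mol above the minimum at the reactant end of the path; N4-N8 is 1.95 Å long (bond order 0.48). Judged by how far the bond changes have come, the transition state is early. The climb to this point is a barrier in electronic energy above the minimum at the reactant end of the path at B3LYP-D3(BJ)/def2-SVP in the gas phase that comes to 21.3 kcal/mol. Beside it stands a barrier in electronic energy above the minimum at the reactant end of the path at ωB97M-V/def2-TZVP//B3LYP-D3(BJ)/def2-SVP in the gas phase that comes to 20.7 kcal/mol.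

How far along the stretch does the new bond pass the midpoint of its change? N4-N8 reaches half of its change at 60% of the stretch of the path in which the bonds change. As for the stages, along the path the bonds change in one stage.

The stretch goes on beyond the transition state, and N4-N8 stays the bond to watch.

98% into the stretch of the path in which the bonds change, the electronic energy at B3LYP-D3(BJ)/def2-SVP in the gas phase stands at 7.8 kcal/mol above the minimum at the reactant end of the path; N4-N8 is 1.43 Å long (bond order 1.11). At 98% of that stretch the path is not yet at its end: the energy there lies 3.6 kcal/mol above the minimum at the product end of the path. The step comes with a reaction energy of 4.2 kcal/mol in electronic energy between the minima at the two ends of the path at B3LYP-D3(BJ)/def2-SVP in the gas phase.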